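We put the drawing on the board: `c1([C@H](c2ccccc2)[OH:3])c(=O)oc2ccccc2c1OC.[n+:8]1(ccc(cc1)N1CCCC1)[C:6](=O)C(C)C.[O-:2]C(=O)C>>[C:6](C(C)C)([O:3][C@@H](c1ccccc1)c1c(OC)c2ccccc2oc1=O)=O.[OH:2]C(=O)C.C1CN(CC1)c1cc[n:8]cc1`. In the substrate, O3 carries H3 and is bonded to a carbon that also bears a phenyl ring and a hydrogen. That carbon is joined to a ring carbon, which has the ring carbonyl on one side and the methoxy-bearing carbon on the other. C6 is a carbonyl carbon with an isopropyl group, and it is bonded to N8. N8 is the ring nitrogen with the formal positive charge, and a pyrrolidine ring is bonded to the ring carbon opposite it. O2 belongs to the acetate and has the formal negative charge.

The change drawn is an acyl transfer from an acyl pyridinium ion to an alcohol, with a carboxylate taking the proton. O3-C6 and H3-O2 form; C6-N8 and O3-H3 break. We have two questions for the board. How long are O3-C6 and C6-N8 at the transition state? And where does H3 stand between O3 and O2?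

Take C6. In the reactant, the optimised structure has a C6-N8 distance of 1.47 Å at the path's reactant end. The saddle point shows O3-C6 of length 1.93 Å at the transition state and C6-N8 at 1.53 Å in the transition structure. In the product we find an O3-C6 separation of 1.34 Å at the product end of the path.

Now H3. The reactant has O3-H3 of length 1.00 Å at the path's reactant end. The calculation places H3 with O3-H3 measuring 1.17 Å at the saddle point and H3-O2 at 1.26 Å at the saddle. The product has H3-O2 of length 1.01 Å at the product end of the path.

How far has each bond changed? For this question, Wiberg bond orders come from GFN2-xTB. The forming bonds show O3-C6 with a bond order of 0.35 at the saddle point and H3-O2 with a bond order of 0.36. The breaking bonds show C6-N8 with a bond order of 0.83 and O3-H3 with a bond order of 0.47.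

How high is the climb, and where does the step land? For the energies, counting starts at the starting minimum, in gas-phase electronic energy; in that minimum the molecules form one complex. The origin of both energies and geometries is OrbMol v2 (a neural network potential). The potential stands in for ωB97M-V with def2-TZVPD. A small network trained on like steps at the potential's target DFT level corrected each electronic energy. The calculation assigns this step an activation barrier of 5.9 kcal/mol. Its energy balance comes to a reaction energy of -29.2 kcal/mol between the minima at either end, where the products lie together as one complex. Just one starting arrangement and conformer of the partners was followed. Zero-point energy is not part of the electronic energies, while a hydrogen moves in this step. A hydrogen bond that is not drawn joins the former H3 to N8 at the end. At the end of this path the pyridine has left the carbon; a shallow tetrahedral adduct on the way is not ruled out at the reference level.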